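`C[Se@@:9](=[O:4])[C:5]1([CH3:3])CCCC1`

The bonds to be made and broken, H3-O4, H3-C3 and C5-Se9, are those of `C[Se@@:9](=[O:4])[C:5]1([CH3:3])CCCC1>>C[Se:9][OH:4].C1CC[C:5](=[CH2:3])C1`. As drawn, from left to right, this step is a selenoxide syn elimination.

What does the reactant hold? Se9 carries a methyl group, O4 and C5, and is drawn as a stereocentre. C5 belongs to a ring of five carbons and also bears the methyl carbon C3, and H3 is one of the hydrogens on C3.

What becomes of H3? H3-C3 breaks and H3-O4 forms, as H3 passes from C3 to O4. The selenium-oxygen link, drawn double in the reactant, is drawn single in `C[Se:9][OH:4]`, methaneselenenic acid, where O4 stands between Se9 and H3.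

What becomes of the carbon part? C5-Se9 breaks and C3-C5 rises to a double bond, which gives `[CH2:3]=[C:5]1CCCC1`, methylenecyclopentane, with C3 as its methylene end.

Barriers are heights above the reactant at its lowest located minimum; every structure stays as optimised in the gas phase; a solvent model changes the energy alone; barriers are told in electronic energy, at B3LYP-D3(BJ)/def2-SVP. The barrier of this step is 19.3 kcal/mol in a conductor-like polarizable continuum model of acetonitrile, 18.8 kcal/mol in the SMD (solvation model based on density) continuum model of acetonitrile, a shift of -0.5 kcal/mol with the change of model. Among the steps counted for the class, 148 in all, the shifts centre on a median of -0.4 kcal/mol, with eight of ten inside -0.7 kcal/mol to -0.1 kcal/mol; this step, itself counted, lies within that span. Where a further step of this class comes in, to get the barrier in the SMD model of acetonitrile, take 0.4 kcal/mol off the one in the conductor-like model of acetonitrile, plus or minus 0.3 kcal/mol, the farthest that the span runs from its median; that margin is on the change of model alone; the margin of this class is larger than half of its median shift (0.3 kcal/mol against 0.4 kcal/mol): in eight of ten counted steps the barrier shifts the same way, by -0.7 kcal/mol at one end and -0.1 kcal/mol at the other, so the class gives the direction and not the size. On the present step 19.3 kcal/mol less 0.4 kcal/mol comes out at 18.9 kcal/mol; the barrier computed in the SMD model of acetonitrile is 18.8 kcal/mol, and that leaves 0.1 kcal/mol, inside the margin; the barrier in the conductor-like model of acetonitrile, left as it is, lies 0.5 kcal/mol from the value computed in the SMD model of acetonitrile. On the same geometries the more reliable ωB97M-V/def2-TZVP puts this step's gas-phase barrier 8.4 kcal/mol higher than B3LYP-D3(BJ)/def2-SVP does.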